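In the step `CS[C:7](=[S:1])[O:5][c:2]1cccc(-c2ncco2)c1>>CS[C:7]([S:1][c:2]1cccc(-c2ncco2)c1)=[O:5]`, the reacting atoms are C2, O5, C7 and S1. C2 is a carbon of a benzene ring, and each of its two ring neighbours bears one hydrogen. O5 links C2 to C7. C7 is the carbon of the thiocarbonyl group: it carries S1 by a double bond, O5 by a single bond, and a methylthio group as its third substituent. S1 is terminal and bears nothing else. As drawn, from left to right, this step is a 1,3 shift of an aryl group from oxygen to sulfur in O-aryl thiono compounds. The migrating aryl group holds one further substituent, at the position meta to C2: an oxazole ring. That ring has five members, among them one nitrogen and one oxygen, and it is joined to the benzene ring through the carbon lying between those two heteroatoms. The reactant is a neutral molecule with no formal charge on any atom. C2-O5 breaks, and C2-S1 forms in the same step. O5-C7 rises to a double bond, and C7-S1 drops to a single bond. The product `CS[C:7](=[O:5])[S:1][c:2]1cccc(-c2ncco2)c1` has a carbonyl group at C7, with O5 as its terminal oxygen, and S1 as a new sulfur bridge between C7 and the aryl carbon C2. The geometries come from B3LYP-D3(BJ)/def2-SVP; the barriers, electronic energies in the gas phase, count from the reactant at its lowest located minimum. At B3LYP-D3(BJ)/def2-SVP this step's barrier is 40.4 kcal/mol, at ωB97M-V/def2-TZVP 41.7 kcal/mol: a move by +1.3 kcal/mol. The median move among 253 steps of its class computed alike is +1.6 kcal/mol; eight of ten are found in the span from +1.0 kcal/mol to +2.2 kcal/mol: this step lies inside that span. The barrier at ωB97M-V/def2-TZVP of a next step computed alike is estimated by its barrier at B3LYP-D3(BJ)/def2-SVP with the class's median added, give or take 0.6 kcal/mol: no fewer than eight of ten counted steps lay within the allowance. Left as it stands, this step's 40.4 kcal/mol at B3LYP-D3(BJ)/def2-SVP lies 1.3 kcal/mol from its barrier at ωB97M-V/def2-TZVP; counting the median in, the sum is 42.0 kcal/mol, the distance 0.3 kcal/mol: within the allowance. The 253 steps counted include this step.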